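`C=C[C:4](=[CH2:9])[NH2:7].O=[C:2]=[NH:8]`

Two bonds have to be made, C9-C2 and N8-H7, and N7-H7 has to break. The partners are `C=C[C:4](=[CH2:9])[NH2:7]` and `O=[C:2]=[NH:8]`, and the product is `[H]/[N:7]=[C:4](/C=C)[CH2:9][C:2](=O)[NH2:8]`.

What else has to change? In the amine, C9 is the methylene end of a double bond to C4, and C4 carries N7. In the product C9 is bonded to C2, so C9-C4 drops to a single bond. N7 has given up H7 and keeps one hydrogen, so C4-N7 rises to a double bond. In the isocyanic acid partner N8 takes up H7 and C2-N8 drops to a single bond. The vinyl group on C4 and the oxygen on C2 are drawn alike on both sides.

What shape does the saddle point take? The reacting atoms C9, C2, N8, H7, N7 and C4 form a ring of six atoms there, and H7 passes from N7 to N8 in the same step in which the carbon-carbon link closes. The geometries were optimised at B3LYP-D3(BJ)/def2-SVP.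

How high is the barrier at the geometry's own level? A convention comes ahead of the number: unless something else is named, an energy here is an electronic energy at B3LYP-D3(BJ)/def2-SVP in the gas phase, and a barrier is counted from the separated molecules. For this step the calculation finds a 24.6 kcal/mol barrier in electronic energy above the separated molecules at B3LYP-D3(BJ)/def2-SVP in the gas phase.

What comes out with the dispersion term left off and the basis set kept? Single points on those geometries have a 29.6 kcal/mol barrier in electronic energy above the separated molecules at B3LYP/def2-SVP//B3LYP-D3(BJ)/def2-SVP in the gas phase. Against the geometry's own level, in electronic energy in the gas phase, the change from B3LYP-D3(BJ)/def2-SVP to B3LYP/def2-SVP//B3LYP-D3(BJ)/def2-SVP raises the barrier, counted from the separated molecules, by 5.0 kcal/mol.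

And what does the third level make of the same step? Here single points on the same geometries yield a 31.9 kcal/mol barrier in electronic energy above the separated molecules at M06-2X/def2-TZVP//B3LYP-D3(BJ)/def2-SVP in the gas phase. Set beside the starting value, in electronic energy in the gas phase, the change from B3LYP-D3(BJ)/def2-SVP to M06-2X/def2-TZVP//B3LYP-D3(BJ)/def2-SVP raises the barrier, counted from the separated molecules, by 7.3 kcal/mol.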